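The reacting nitrogen of the pyridine carries no substituent, each of its two ring neighbours carries a hydrogen, and the one group on the ring, a five-membered cyclic acetal, stands meta to that nitrogen; the reacting oxygens of the dioxirane share a three-membered ring with a methylene carbon: `c1cc(C2OCCO2)c[n:6]c1.[CH2:5]1[O:1][O:2]1>>c1cc(C2OCCO2)c[n+:6]([O-:1])c1.[CH2:5]=[O:2]`. As drawn, from left to right, this step is an oxidation of a pyridine at nitrogen to its N-oxide by a dioxirane. In `c1c[n:6]cc(C2OCCO2)c1` the ring nitrogen is N6, and the acetal carbon, which bears one hydrogen and two oxygens of its own ring, is attached to the pyridine at a carbon separated from N6 by one ring carbon. In `[CH2:5]1[O:1][O:2]1` the three-membered ring consists of C5, O1 and O2, with O1 and O2 bonded directly to each other and two hydrogens on C5. One bond forms: N6-O1, between the ring nitrogen and one oxygen of the dioxirane. Two bonds break, O1-O2 and O1-C5, both at that same oxygen, and the three-membered ring is lost. O2-C5 rises to a double bond. In the N-oxide `[O-:1][n+:6]1cccc(C2OCCO2)c1`, N6 bears a formal positive charge and O1 a formal negative charge, and the second product, formaldehyde, `[CH2:5]=[O:2]`, holds C5 and O2. The two barriers are taken from the separated molecules; one level serves throughout, B3LYP-D3(BJ)/def2-SVP, for geometries and harmonic frequencies too; free energies are for ideal gases at 1 atm each, 298.15 K; in this class two molecules meet at the saddle point. To reach a free energy of activation the electronic barrier is corrected for zero-point energy, for thermal enthalpy and, through minus the temperature times its change, for entropy. +10.2 kcal/mol: that is the correction of this step, whose barrier is 9.6 kcal/mol in electronic energy and 19.8 kcal/mol in free energy. Two molecules become one unit at the saddle point, so free motion turns into vibration: the entropy term alone comes to +10.4 kcal/mol. A median correction of +11.9 kcal/mol comes from 33 counted steps of the class; the range +9.9 kcal/mol to +12.5 kcal/mol covers four of five; the step told here lies inside that range. The electronic barrier of a further step, raised by 11.9 kcal/mol, estimates the barrier in free energy; the margin, 2.0 kcal/mol, was enough for at least four in five counted steps. Here: 21.5 kcal/mol by the sum, 19.8 kcal/mol by the calculation: 1.7 kcal/mol apart, inside the margin.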